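`COB(OC)[C@@H:9]1[O:4][O:5][O:2][C@H:8]1C`

Look at what sits on the two ring carbons, and you find on C9 a boron atom carrying two methoxy groups, on C8 a methyl group, and one hydrogen on each. The reaction as drawn is `COB(OC)[C@@H:9]1[O:4][O:5][O:2][C@H:8]1C>>C[CH:8]=[O:2].COB(OC)/[CH:9]=[O+:4]\[O-:5]`. As drawn, from left to right, this step is a cycloreversion of a primary ozonide to a carbonyl oxide and a carbonyl compound. What is the reactant, then? It is the primary ozonide `COB(OC)[C@@H:9]1[O:4][O:5][O:2][C@H:8]1C`, a five-membered ring in which C9 and C8 are bonded to each other and O4, O5 and O2 form a chain of three oxygens between them, with O4 on C9 and O2 on C8. Which bonds must go? C9-C8 breaks and O5-O2 breaks, and the ring opens into two molecules. What is new on the C8 side? O2-C8 rises to a double bond, and this fragment is the carbonyl compound `CC=O`. And on the C9 side? C9-O4 rises to a double bond, O4 bears a positive formal charge, and O5, bonded to O4 alone, bears a negative one: this fragment is the carbonyl oxide `COB(/C=[O+]\[O-])OC`. The geometries come from B3LYP-D3(BJ)/def2-SVP; the barriers, electronic energies in the gas phase, count from the reactant at its lowest located minimum. From B3LYP/def2-SVP to B3LYP-D3(BJ)/def2-SVP this step's barrier goes from 15.5 kcal/mol to 15.2 kcal/mol: by -0.3 kcal/mol. Its class, 31 steps computed alike, has a median of -0.3 kcal/mol for that change, with eight of ten from -0.8 kcal/mol to +0.1 kcal/mol: this step lies inside that span. A small median move, -0.3 kcal/mol: the allowance is what to mind; for a next step computed alike expect the barrier at B3LYP-D3(BJ)/def2-SVP within 0.5 kcal/mol of its barrier at B3LYP/def2-SVP plus the class's median: the sum lay that near in eight of ten or more of the steps counted. Two distances for this step: 0.3 kcal/mol between its barriers at B3LYP/def2-SVP and at B3LYP-D3(BJ)/def2-SVP as they stand, 0.0 kcal/mol once the median is added (15.2 kcal/mol): the latter is within the allowance. This step belongs to the 31 steps counted.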